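`c1cncc(-[c:6]2[n:8][n:11][cH:2][n:3][n:1]2)c1.[CH:5]#[CH:9]`

The ring carbon C6 carries the pyridyl group, and its neighbours in the ring are N1 and N8. The ring carbon C2 carries a hydrogen and stands between N3 and N11. The other reactant is acetylene, in which C5 and C9 each carry one hydrogen. The reaction as drawn is `c1cncc(-[c:6]2[n:8][n:11][cH:2][n:3][n:1]2)c1.[CH:5]#[CH:9]>>c1cncc([C@@:6]23[N:8]=[N:11][C@@H:2]([N:3]=[N:1]2)[CH:9]=[CH:5]3)c1`. The step drawn here, read from left to right, is a Diels-Alder reaction of an azine with an alkyne. Two bonds form, C6-C5 and C2-C9. In the drawn adduct three two-atom bridges join C6 and C2, and N1-N3, N8-N11 and C5-C9 are the double bonds of those bridges.

The forecaster reasoned that the four ring nitrogens would make this ring a strong electron acceptor. Acetylene should be a poor donor toward it, and the forecaster judged that this poor donation would set the height of the barrier. The pyridyl group should make C6 less ready to bond, and C2 should be the more exposed carbon. C2-C9 was expected to change before C6-C5. The forecaster expected a path in one stage, through a single transition state with no intermediate. The forecaster judged that this transition state would be central.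

Unless something else is named, an energy here is an electronic energy at B3LYP-D3(BJ)/def2-SVP in the gas phase and a barrier is counted from the complex of the two partners. By bond order is meant the Wiberg bond order in the IAO basis. The atoms to watch are C6 with C5 and C2 with C9. The point at 3% of the stretch of the path in which the bonds change has an electronic energy at B3LYP-D3(BJ)/def2-SVP in the gas phase of 8.3 kcal/mol above the complex of the two partners, with 2.61 Å for C6-C5 (bond order 0.05), 2.56 Å for C2-C9 (0.06).

Where does the transition state lie? The transition state is reached at 43% of the stretch of the path in which the bonds change. The climb to it comes out as a 21.2 kcal/mol barrier at ωB97M-V/def2-TZVP//B3LYP-D3(BJ)/def2-SVP in the gas phase, in electronic energy, above the complex of the two partners. The path itself carries a 19.0 kcal/mol barrier at B3LYP-D3(BJ)/def2-SVP in the gas phase, in electronic energy, above the complex of the two partners. The blind forecast of 19.0 kcal/mol for the barrier in electronic energy above the complex of the two partners at B3LYP-D3(BJ)/def2-SVP in the gas phase proved exactly right, which counts as a hit.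

How far have C6-C5 and C2-C9 come at that point? The blind forecast that the transition state would be central does not hold: the two forming bonds have made 32% of their change in bond order at the transition state, on average: by that measure (under 40% early, over 60% late) it is early; where it lies on the way, in per cent of the stretch, is another measure. Do C2-C9 and C6-C5 change together or one after the other? The blind forecast that C2-C9 would change before C6-C5 along the path has the numbers leaning in its favour: they put C2-C9 ahead, though not by enough on every measure for a firm call. In the calculation, C2-C9 has made half of its change by 52% of the stretch of the path in which the bonds change, and C6-C5 has made half of its change by 59% of that stretch.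

Now the course of the path as a whole. The blind forecast that the path would run in one stage holds: along the path the bonds change in one stage.

The bonds to look at here are C6-C5 and C2-C9. The point at 97% of the stretch of the path in which the bonds change has an electronic energy at B3LYP-D3(BJ)/def2-SVP in the gas phase of 27.9 kcal/mol below the complex of the two partners, with 1.61 Å for C6-C5 (bond order 0.94), 1.53 Å for C2-C9 (0.99). The point at 97% of that stretch is not the path's end: its energy stands 4.9 kcal/mol above the minimum at the product end of the path. The step as a whole has a reaction energy of -32.8 kcal/mol at B3LYP-D3(BJ)/def2-SVP in the gas phase, in electronic energy, between the minima at the two ends of the path.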